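The bonds to make and break, read off `N#Cc1ccc(-c2cc[c:6]([N+:8]#[C-:3])cc2)cc1>>N#Cc1ccc(-c2cc[c:6]([C:3]#[N:8])cc2)cc1`: C6-C3 forms, C6-N8 breaks. The step drawn here, read from left to right, is a rearrangement of an isocyanide to a nitrile.

Notes on the left-hand structure. The molecule is a biphenyl: two six-membered benzene rings joined by a single carbon-carbon bond. One ring carries a cyano group para to that ring-ring bond. This group has no labels, and none of its bonds changes. The other ring carries the isocyano group, also para to the ring-ring bond, on the ring carbon C6. So C6 has two ring carbons as neighbours and N8 as its third, and it bears no hydrogen.

Reading outward from the ring, the chain runs C6, N8, C3. N8 is the atom on the ring and has the formal plus charge. C3 is the terminal carbon, has the formal minus charge, and has no other neighbour. The group's carbon and nitrogen are joined by a triple bond, drawn the same way on both sides of the arrow, so I leave that bond out of the list of changes. Neither N8 nor C3 carries a hydrogen either. This is one molecule going to one molecule, with the same atoms on both sides, so reactant and product are isomers.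

What is new in the product: C6 now bears C3 through a new carbon-carbon bond, C3 now bears N8 as the terminal atom, and both formal charges are gone. The molecule `N#Cc1ccc(-c2ccc(C#N)cc2)cc1` has a cyano group on each ring, each para to the ring-ring bond, and its two halves are drawn alike.

Both barriers count from the reactant at its lowest located minimum, at B3LYP-D3(BJ)/def2-SVP, with geometries and harmonic frequencies of that level, as an ideal gas at 298.15 K and 1 atm; in this class one molecule passes through the saddle point. The Gibbs free energy of activation is the electronic barrier plus the changes in zero-point energy and thermal enthalpy, plus the entropy term, which is minus the temperature times the change in entropy. 42.1 kcal/mol in electronic energy, 40.2 kcal/mol in free energy: a correction of -1.9 kcal/mol. By itself the entropy term is -0.1 kcal/mol: on one molecule's way to the saddle point, translation and nearly all rotation stay as they were. Four in five of 192 counted reactions of the class show a correction from -1.9 kcal/mol to -1.3 kcal/mol, median -1.5 kcal/mol; here it lies at the lower end of that range. Among these reactions a correction of -1.5 kcal/mol brought the electronic barrier to the one in free energy, within a margin of 0.4 kcal/mol, in at least four cases in five. What the median correction gives here, 40.6 kcal/mol, misses the computed 40.2 kcal/mol by 0.4 kcal/mol: inside the margin.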